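Let us put the two reactions on the board and read them as drawn. The dienes are `CC(=O)/[CH:3]=[CH:6]/[CH:7]=[CH2:9]`, with an acetyl group, and `CS/[CH:3]=[CH:6]/[CH:7]=[CH2:9]`, with a methylthio group. In both, the group stands on C3, and the other end of the diene is a methylene end, C9. The partner in both is the aldehyde `Fc1cc(F)cc([CH:8]=[O:1])c1`, whose ring carries two fluorines and whose carbonyl carbon and oxygen are C8 and O1. The acetyl reaction is drawn `CC(=O)/[CH:3]=[CH:6]/[CH:7]=[CH2:9].Fc1cc(F)cc([CH:8]=[O:1])c1>>CC(=O)[C@@H:3]1[CH:6]=[CH:7][CH2:9][O:1][C@H:8]1c1cc(F)cc(F)c1`, and `CS/[CH:3]=[CH:6]/[CH:7]=[CH2:9].Fc1cc(F)cc([CH:8]=[O:1])c1>>CS[C@H:3]1[CH:6]=[CH:7][CH2:9][O:1][C@@H:8]1c1cc(F)cc(F)c1` is its methylthio twin. Two bonds form, C3-C8 and C9-O1, and a ring of six atoms closes. C8-O1, C3-C6 and C7-C9 drop to single bonds, and C6-C7 rises to a double bond. The one thing we have changed sits directly on an atom that gains a bond.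

What would one have said from these structures alone? The forecaster reasoned that the barrier should be governed by how well the diene can donate into the carbonyl. It expected the sulfur lone pair to push density into the diene and raise its occupied frontier orbital. The forecaster expected the acetyl group to do the opposite and pull density out of the diene. An electron-poor diene with an electron-poor aldehyde would be a mismatched pair, in the forecaster's view. The forecaster concluded that the methylthio diene would have the lower barrier, and it expected a definite gap between the two.

Unless something else is named, an energy here is an electronic energy at ωB97M-V/def2-TZVP on geometries from B3LYP-D3(BJ)/def2-SVP in the gas phase and a barrier is counted from the separated molecules. The blind forecast that the methylthio member would have the lower barrier does not hold: the barrier in electronic energy above the separated molecules at ωB97M-V/def2-TZVP//B3LYP-D3(BJ)/def2-SVP in the gas phase for the methylthio member, 25.0 kcal/mol, is higher than that for the acetyl member, 23.6 kcal/mol. As for the size of the gap, the blind forecast of 5.0 kcal/mol for the gap by which the methylthio member would lie below the other, both barriers taken in electronic energy above the separated molecules at ωB97M-V/def2-TZVP//B3LYP-D3(BJ)/def2-SVP in the gas phase, came out 6.4 kcal/mol too large. Read from one member to the other, the barrier in electronic energy above the separated molecules at ωB97M-V/def2-TZVP//B3LYP-D3(BJ)/def2-SVP in the gas phase of the acetyl member lies 1.4 kcal/mol below that of the methylthio member. For comparison, the barrier in electronic energy above the separated molecules at B3LYP-D3(BJ)/def2-SVP in the gas phase for the methylthio member, 18.6 kcal/mol, and that for the acetyl member, 18.0 kcal/mol, are about the same.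

Now the two saddle points. The transition state of the acetyl member is exo, with the acetyl carbonyl group turned s-cis to the neighbouring C3-C6 double bond, and that of the methylthio member is exo; in each the reacting atoms form a ring of six atoms. Bond orders are Wiberg bond orders in the IAO basis and charges are IAO charges, at B3LYP-D3(BJ)/def2-SVP. The transition state is central in both members. The varied group stands on C3. The bond to ask about is C3-C8, and then C9-O1 at the other end of the diene. Side by side, the two members are about the same in the share of its change in bond order that C3-C8 has made, the share of its change in bond order that C9-O1 has made, the charge on C9 and the charge on O1, all at the transition state.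

Let us step forward to the product side for a moment. At the end of the step, the reaction energy in electronic energy between the separate, relaxed molecules of the two sides at ωB97M-V/def2-TZVP//B3LYP-D3(BJ)/def2-SVP in the gas phase for the methylthio member, -23.5 kcal/mol, and that for the acetyl member, -22.5 kcal/mol, are about the same.

Back at the transition state, we still have the charges on the two atoms of C3-C8 to compare. Taking the carbon that bears the varied group, the charge on C3 at the transition state of the methylthio member, -0.26 e, is more negative than that at the transition state of the acetyl member, -0.22 e. Its partner across the forming bond is the aldehyde carbon, and there the charge on C8 at the transition state of the acetyl member, 0.18 e, is more positive than that at the transition state of the methylthio member, 0.13 e.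

Does the charge on C8 go along with the barrier here?

In this pair the lower barrier in electronic energy above the separated molecules at ωB97M-V/def2-TZVP//B3LYP-D3(BJ)/def2-SVP in the gas phase goes with the more positive charge on C8 at the transition state.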